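Student: If a paper quotes a barrier for this hydrogen transfer, how far does that number depend on the level that was used?

Tutor: Let us begin with the molecules as drawn. One partner is `[CH3:1][CH3:3]`, two methyl carbons, C1 and C3, each carrying only hydrogens. The other is `N[C:9](N)=[N:7]O`: its carbon C9 bears two amino groups and is doubly bonded to N7, and N7 carries a hydroxyl group. The whole step is `[CH3:1][CH3:3].N[C:9](N)=[N:7]O>>[CH2:1]=[CH2:3].N[CH:9](N)[NH:7]O`.

Now read the changes off these structures. C1 gives up H1 and C3 gives up H3: C1-H1 breaks and C3-H3 breaks. H1 ends on the carbon that holds the two amino groups, where H1-C9 forms. H3 ends on the nitrogen that holds the hydroxyl group, where H3-N7 forms. C3-C1 rises to a double bond, which leaves `[CH2:1]=[CH2:3]`. C9-N7 drops to a single bond, which leaves `N[CH:9](N)[NH:7]O`. At the saddle point the reacting atoms form a ring of six atoms: C1, H1, C9, N7, H3 and C3.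

The saddle point and the minima on both sides were optimised at B3LYP-D3(BJ)/def2-SVP; each other level is a single point on those structures. A word on conventions before any energy: what follows is electronic energy at B3LYP-D3(BJ)/def2-SVP in the gas phase wherever nothing else is named, with each barrier counted from the separated molecules.

What does each change of level do to the barrier, and how high is the barrier at each level?

Take the levels by name, beginning with the shifts. Set against B3LYP-D3(BJ)/def2-SVP, B3LYP/def2-SVP//B3LYP-D3(BJ)/def2-SVP raises the barrier, counted from the separated molecules, by 5.4 kcal/mol, both in electronic energy in the gas phase. Next, set against B3LYP-D3(BJ)/def2-SVP, ωB97M-V/def2-TZVP//B3LYP-D3(BJ)/def2-SVP raises the barrier, counted from the separated molecules, by 9.2 kcal/mol, both in electronic energy in the gas phase.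

Then the barriers themselves, in the same order: keeping the structures of the saddle point and of the minima on both sides as B3LYP-D3(BJ)/def2-SVP gave them, the barrier in electronic energy above the separated molecules in the gas phase is 63.1 kcal/mol at B3LYP-D3(BJ)/def2-SVP, 68.5 kcal/mol at B3LYP/def2-SVP and 72.4 kcal/mol at ωB97M-V/def2-TZVP.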